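Bonds to make and break in `C[C:7]#[N+:3][CH2-:5].CN(C)[CH:2]=[CH2:4]>>CN(C)[C@@H:2]1[C:7](C)=[N:3][CH2:5][CH2:4]1`: C7-C2 and C5-C4 form, none breaks outright, and C2-C4 drops to a single bond. As drawn, from left to right, this step is a 1,3-dipolar cycloaddition of a nitrile ylide to an alkene. On the left, `[CH2-:5][N+:3]#[C:7]C` is the ylide: C7 carries a methyl group and a triple bond to N3, N3 bears the formal plus charge and is joined to C5, and C5 is a methylene end with the formal minus charge. Its partner `[CH2:4]=[CH:2]N(C)C` is the alkene: C2 bears a dimethylamino group and one hydrogen, and C4 is a terminal methylene. The carbon-nitrogen triple bond of the ylide becomes a double bond in the product. On the right, `C[C:7]1=[N:3][CH2:5][CH2:4][C@@H:2]1N(C)C` is one neutral molecule with no formal charges, a five-membered ring that runs C2, C7, N3, C5, C4. C2 is a stereocentre there, drawn with one configuration. The energies are electronic, in the gas phase; a reaction energy is the difference between the separate, relaxed molecules of the two sides; one set of geometries, optimised at B3LYP-D3(BJ)/def2-SVP, serves both levels. This step's reaction energy is -65.1 kcal/mol at B3LYP-D3(BJ)/def2-SVP and -60.4 kcal/mol at B3LYP-D3(BJ)/def2-TZVP; that is a shift of +4.7 kcal/mol. Over 262 counted steps of this class, the shift has its median at +4.9 kcal/mol; +4.1 kcal/mol to +5.8 kcal/mol holds eight of ten; among those counted, this step lies inside that span. As to a further step of the class, the estimate of the reaction energy at B3LYP-D3(BJ)/def2-TZVP is the value at B3LYP-D3(BJ)/def2-SVP plus 4.9 kcal/mol, usually to within 0.9 kcal/mol (how far that span reaches from its median); the margin is on the shift between the two levels alone, not on how accurate either level is. This step by the rule: -65.1 kcal/mol plus 4.9 kcal/mol comes to -60.2 kcal/mol, against -60.4 kcal/mol at B3LYP-D3(BJ)/def2-TZVP, 0.2 kcal/mol away, inside the margin.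

How often such an estimate holds was counted on some computed cases of the class; for further cases it may hold less often.

B3LYP-D3(BJ)/def2-TZVP puts this step's reaction energy too high: on the same geometries ωB97M-V/def2-TZVP gives -72.7 kcal/mol.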